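Which bonds change in the step `CCC(=O)C1CC[C:4](=[O+:3][O-:7])[CH2:6]C1>>CCC(=O)[C@H]1CC[C:4]([O:3][OH:7])=[CH:6]C1`, and what barrier does the calculation give for it?

H6-O7 has to be made and H6-C6 has to be broken. The step drawn here, read from left to right, is a 1,4-shift of a hydrogen from the syn alkyl group of a carbonyl oxide to its end oxygen. The reactant is a six-membered carbon ring in which C4 carries the carbonyl oxide: C4 is double-bonded to O3, O3 bears the formal positive charge, and O7, bonded to O3 alone, bears the formal negative charge. H6 is one of the two hydrogens on C6, a ring methylene carbon joined directly to C4. C6, C4, O3 and O7 make an unbranched chain of four heavy atoms, with H6 at its C6 end. The ring carbon opposite C4 bears a propanoyl group, and one methylene carbon lies between that carbon and C6. In the product, C6-C4 rises to a double bond and C4-O3 drops to a single bond. C4 now bears a hydroperoxy group that ends in the former H6 on O7, C6 bears one hydrogen, and neither oxygen carries a formal charge.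

The geometries come from B3LYP-D3(BJ)/def2-SVP; the barriers, electronic energies in the gas phase, count from the reactant at its lowest located minimum. +0.8 kcal/mol: by so much this step's barrier moves from B3LYP-D3(BJ)/def2-SVP, 15.8 kcal/mol, to B3LYP-D3(BJ)/def2-TZVP, 16.6 kcal/mol. The 63 steps of its class computed alike show +1.4 kcal/mol in the median for that change, eight of ten between +0.6 kcal/mol and +1.8 kcal/mol: this step lies inside that span. The B3LYP-D3(BJ)/def2-TZVP barrier of a next step computed alike is estimated from its B3LYP-D3(BJ)/def2-SVP barrier by adding the class's median, and 0.8 kcal/mol is the allowance: in the class itself that held for eight of ten or more of the steps. If nothing is added, this step's barrier at B3LYP-D3(BJ)/def2-SVP is 0.8 kcal/mol off the one at B3LYP-D3(BJ)/def2-TZVP; counting the median in, the sum is 17.2 kcal/mol, the distance 0.6 kcal/mol: within the allowance. This step is not among the 63 steps counted.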